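`CC(C)C[C:1](=[CH2:2])[CH2:7][Se@:6](C)=[O:3]>>CC(C)C[C:1]([CH2:2][O:3][Se:6]C)=[CH2:7]`

`CC(C)(C)O[C:1](=[CH2:2])[CH2:7][Se@@:6](C)=[O:3]>>CC(C)(C)O[C:1]([CH2:2][O:3][Se:6]C)=[CH2:7]`

Taken from left to right as drawn, each of the two reactions is a [2,3]-sigmatropic rearrangement of an allylic sulfoxide or selenoxide (the Mislow-Evans type).

Same in the isobutyl member and the tert-butoxy member: the reacting atoms and their labels. The left-hand side of each is one neutral molecule. A terminal methylene, C2, is double-bonded to C1; C1 carries the methylene C7; C7 carries Se6; and Se6 bears a methyl group and a doubly bonded oxygen, O3. The right-hand side is again one molecule, an isomer of the left-hand one.

New on the right: C2-O3 forms, so the chain now runs C2, O3, Se6. Gone from the left: C7-Se6 breaks, and C7 ends up as the terminal methylene. C1-C7 rises to a double bond. C2-C1 drops to a single bond. Se6-O3 drops to a single bond.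

The one changed group is on C1. The isobutyl member has an isobutyl group there, joined through its methylene carbon. The tert-butoxy member has a tert-butoxy group, joined through its oxygen. On both sides of each reaction the group stands directly on C1, an atom whose bonds change, and next to C2 and C7. Se6 sits beyond C7 on the left-hand side, O3 beyond C2 on the right-hand side.

Reaction energies are ranked with their signs, the more negative being the lower, and not ranked at 1.0 kcal/mol or less apart; one definition serves both members: right-hand side less left-hand side, taken between the reactant and the product, each at its lowest located minimum; the reaction energies compared come from the single level B3LYP-D3(BJ)/def2-SVP, for the gas phase; structures are not part of the comparison: reactants and products are those of B3LYP-D3(BJ)/def2-SVP, and so are the harmonic frequencies; in the free energies the temperature is 298.15 K and each molecule is an ideal gas at 1 atm.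

For the reaction energy in electronic energy the calculation returns -18.0 kcal/mol for the isobutyl member and -16.8 kcal/mol for the tert-butoxy member; the difference comes to 1.2 kcal/mol, and the lower value belongs to the isobutyl member.

The reaction energies in free energy are -18.2 kcal/mol (the isobutyl member) and -16.3 kcal/mol (the tert-butoxy member), so that the isobutyl member lies 1.9 kcal/mol lower.

The difference, the tert-butoxy member's reaction energy less the isobutyl member's, is itself a reaction energy: that of a formal exchange, the tert-butoxy member's reaction run forwards and the isobutyl member's run backwards.

The isobutyl member's reaction energy shifts by -0.2 kcal/mol between electronic energy and free energy; the tert-butoxy member's shifts by +0.5 kcal/mol; that takes the difference from +1.2 kcal/mol to +1.9 kcal/mol: a change of 0.7 kcal/mol.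

Within the class (66 counted pairs from 59 reactions), 0.5 kcal/mol is the median size of a difference's change, 0.5 kcal/mol that of a reaction energy's shift; in eight pairs out of ten the change is 0.9 kcal/mol or less; a lower member is named in electronic energy in 39 pairs; in free energy that member stays lower in 33, gives way in none, and the call is too close in 6; this pair was itself counted for the class.

For a pair of the class that was not counted, take the difference as it stands in electronic energy and use that value in free energy: eight pairs out of ten stay within 0.9 kcal/mol; the ranking is kept in 33 of 39 ranked pairs; for a single reaction energy the median shift, 0.5 kcal/mol, is not above the 0.5 kcal/mol by which a difference changes; the 0.9 kcal/mol reflects how the differences scatter, not how accurate the harmonic treatment is.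

Carried over unchanged, this pair's difference would be off by 0.7 kcal/mol, within the 0.9 kcal/mol allowed; in electronic energy as in free energy, the lower reaction energy belongs to the isobutyl member.

How often such an estimate holds was counted on some computed cases of the class; for further cases it may hold less often.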